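The forecaster thought at once of a ring closure in a single event, with both new bonds made at one saddle point. What anyone can read off the drawing is this. Partner A is `C[N-:1][N+:2]#[C:4]C(F)(F)F`, which bears N1, N2 and C4, and partner B is `[CH2:6]=[CH:5]CCC`, which bears C5 and C6. In partner A the trifluoromethyl group hangs on C4 and a methyl group on N1, with N2 between them. In partner B the propyl chain sits on C5, and C6 is the methylene end of the double bond. Two bonds form, C4-C6 and N1-C5, and the product `CCC[C@@H]1CC(C(F)(F)F)=NN1C` is a five-membered ring.

The forecaster reasoned that the trifluoromethyl group would pull electrons away from C4 and make that carbon the electrophilic end. It thought that the methyl group would leave N1 comparatively rich in electrons. To the forecaster the open methylene end C6 should be the nucleophilic and accessible carbon of the alkene, and it pictured C5 as somewhat shielded by its chain. The forecaster argued that such a pairing of the two partners would make the climb an easy one, and it expected the trifluoromethyl group to help further. The forecaster expected C4-C6 to be the tighter of the two contacts at the saddle point, since it thought that the strongest interaction would develop there. It expected N1-C5 to be the wider contact. The forecaster reasoned that trading two pi bonds for two sigma bonds should release a great deal of energy, so it expected a saddle point that comes early, with both partners close to their starting shapes.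

Now to the geometry that the optimisation delivers. The reacting atoms N1, N2, C4, C6 and C5 form a ring of five atoms at the saddle point, and the path has a single stage. The carbon-carbon contact is found with a C4-C6 distance of 2.33 Å at the transition state. On that contact, the forecast of 2.15 Å for C4-C6 is 0.18 Å shorter than the calculated value. For scale, the finished bond has a C4-C6 distance of 1.51 Å at the product end of the path. The contact from nitrogen to carbon shows an N1-C5 distance of 2.57 Å at the transition state. The forecast of 2.45 Å for N1-C5 is 0.12 Å shorter than the calculated value and counts as a hit. In the finished ring the calculation has an N1-C5 distance of 1.48 Å at the product end of the path.

How far have the bonds come by that point? A word on terms: by bond order is meant the Wiberg bond order in the IAO basis, by charge the IAO charge, at B3LYP-D3(BJ)/def2-SVP. By this count C4-C6 has covered 23% of the way to its product bond order at the transition state, and N1-C5 has covered 17% of the way to its product bond order. The bonds that were there from the start can be read the same way: the saddle point has C6-C5 with a bond order of 1.73 and C4-N2 with a bond order of 2.00. As to where the saddle point lies on the path, the blind forecast that the transition state would be early holds: this is an early transition state.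

What remains is the height of the climb. For everything that comes next, energies are given in electronic energy at ωB97M-V/def2-TZVP//B3LYP-D3(BJ)/def2-SVP in the gas phase, unless something else is named, and a barrier is counted from the separated molecules. The cost of bending the two molecules into the shape they have at the saddle point can be split between them: the electronic distortion energy of partner B at B3LYP-D3(BJ)/def2-SVP in the gas phase, 2.5 kcal/mol, is smaller than that of partner A, 9.6 kcal/mol. Against this cost stands an electronic interaction energy of -10.7 kcal/mol between the two distorted partners at the transition state at B3LYP-D3(BJ)/def2-SVP in the gas phase. Across the whole reaction the calculation finds a reaction energy of -76.2 kcal/mol in electronic energy between the separate, relaxed molecules of the two sides at ωB97M-V/def2-TZVP//B3LYP-D3(BJ)/def2-SVP in the gas phase. The climb itself comes out as a 6.2 kcal/mol barrier in electronic energy above the separated molecules at ωB97M-V/def2-TZVP//B3LYP-D3(BJ)/def2-SVP in the gas phase. Regarding this height, the blind forecast of 9.0 kcal/mol for the barrier in electronic energy above the separated molecules at ωB97M-V/def2-TZVP//B3LYP-D3(BJ)/def2-SVP in the gas phase lies 2.8 kcal/mol over the calculated value.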